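`COC(OC)/[C:8](C)=[S+:3]/[O-:9].FC(F)(F)[C:4]#[CH:5]`

Question: how high is the barrier of this sulfine addition, and how does that number depend on the way it is counted?

C8 carries a methyl group and a dimethoxymethyl group and is double-bonded to S3, which bears O9 with its negative charge. On the alkyne, C4 carries the trifluoromethyl group and C5 carries a hydrogen. The reaction as drawn is `COC(OC)/[C:8](C)=[S+:3]/[O-:9].FC(F)(F)[C:4]#[CH:5]>>COC(OC)[C@:8]1(C)[S:3][O:9][CH:5]=[C:4]1C(F)(F)F`. The step drawn here, read from left to right, is a 1,3-dipolar cycloaddition of a sulfine (a thiocarbonyl oxide) to an alkyne. Two bonds form, C8-C4 and O9-C5, and C8-S3 drops to a single bond. C4-C5 drops to a double bond in the product, a ring of five atoms.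

The forecaster reasoned that the trifluoromethyl group would make the alkyne a good partner for the carbon end of the dipole. It expected a cost in the transition state from joining the future quaternary centre at C8 to C4 with its trifluoromethyl group. For the reaction energy the forecaster reasoned that two new sigma bonds in place of two pi bonds would pay strongly. It expected the weak sulfur-oxygen single bond and the quaternary centre to give some of that back, and it expected the conjugated new double bond to help. The step should be clearly favourable overall.

Now the height of the barrier. Energies are given in electronic energy at ωB97M-V/def2-TZVP//B3LYP-D3(BJ)/def2-SVP in the gas phase, unless something else is named, and a barrier is counted from the separated molecules. The calculation gives a barrier in electronic energy above the separated molecules at ωB97M-V/def2-TZVP//B3LYP-D3(BJ)/def2-SVP in the gas phase that comes to 19.1 kcal/mol. Concerning this barrier, the blind forecast of 20.0 kcal/mol for the barrier in electronic energy above the separated molecules at ωB97M-V/def2-TZVP//B3LYP-D3(BJ)/def2-SVP in the gas phase was 0.9 kcal/mol too high, which counts as a hit.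

The same saddle point carries a barrier in electronic energy above the complex of the two partners at ωB97M-V/def2-TZVP//B3LYP-D3(BJ)/def2-SVP in the gas phase that comes to 25.7 kcal/mol.

How far apart do the two starting points lie? Counted from the complex of the two partners the barrier in electronic energy at B3LYP-D3(BJ)/def2-SVP in the gas phase is 10.4 kcal/mol higher than counted from the separated molecules. One caution: in a basis of this size each partner borrows the other's basis functions once the two are close, which lowers the complex and the transition state by a few kcal/mol against the separated molecules (basis-set superposition).

The next question is what the method does to the same geometries. With the saddle point and the minima on both sides kept as optimised at B3LYP-D3(BJ)/def2-SVP, the barrier in electronic energy above the separated molecules in the gas phase comes to 7.8 kcal/mol at B3LYP-D3(BJ)/def2-SVP, 13.6 kcal/mol at M06-2X/6-311+G(d,p), 16.7 kcal/mol at ωB97X-D/6-311+G(d,p), 12.9 kcal/mol at ωB97X-D/def2-SVP and 19.1 kcal/mol at ωB97M-V/def2-TZVP. In electronic energy in the gas phase, the change from B3LYP-D3(BJ)/def2-SVP to M06-2X/6-311+G(d,p)//B3LYP-D3(BJ)/def2-SVP raises the barrier, counted from the separated molecules, by 5.8 kcal/mol. In electronic energy in the gas phase, the change from B3LYP-D3(BJ)/def2-SVP to ωB97X-D/def2-SVP//B3LYP-D3(BJ)/def2-SVP raises the barrier, counted from the separated molecules, by 5.1 kcal/mol. In electronic energy in the gas phase, the change from B3LYP-D3(BJ)/def2-SVP to ωB97X-D/6-311+G(d,p)//B3LYP-D3(BJ)/def2-SVP raises the barrier, counted from the separated molecules, by 9.0 kcal/mol.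

The surrounding continuum comes last. Going from the gas phase to a conductor-like polarizable continuum model of toluene at B3LYP-D3(BJ)/def2-SVP, in electronic energy, raises the barrier, counted from the separated molecules, by 2.1 kcal/mol, and going from the gas phase to the SMD (solvation model based on density) continuum model of toluene at B3LYP-D3(BJ)/def2-SVP, in electronic energy, raises the barrier, counted from the separated molecules, by 1.9 kcal/mol. Going from the gas phase to a conductor-like polarizable continuum model of acetonitrile at B3LYP-D3(BJ)/def2-SVP, in electronic energy, raises the barrier, counted from the separated molecules, by 3.9 kcal/mol, and going from the gas phase to the SMD (solvation model based on density) continuum model of acetonitrile at B3LYP-D3(BJ)/def2-SVP, in electronic energy, raises the barrier, counted from the separated molecules, by 3.2 kcal/mol.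

What remains is where the step leads. The path has a -50.5 kcal/mol reaction energy in electronic energy between the minima at the two ends of the path at ωB97M-V/def2-TZVP//B3LYP-D3(BJ)/def2-SVP in the gas phase. Its two ends also show a -59.7 kcal/mol reaction energy in electronic energy between the minima at the two ends of the path at B3LYP-D3(BJ)/def2-SVP in the gas phase. The isolated species give a -58.1 kcal/mol reaction energy in electronic energy between the separate, relaxed molecules of the two sides at ωB97M-V/def2-TZVP//B3LYP-D3(BJ)/def2-SVP in the gas phase. The blind forecast of -35.0 kcal/mol for the reaction energy in electronic energy between the separate, relaxed molecules of the two sides at ωB97M-V/def2-TZVP//B3LYP-D3(BJ)/def2-SVP in the gas phase was 23.1 kcal/mol too high.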